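How high is the barrier in the step below, and what does its transition state look like?

Let us begin with what the forecaster could see, and what it could not. It had the structures, the list of bonds that change, the level, the medium and the question. It had no number from the calculation, neither an energy nor a distance.

The step is this: `C[C:1]1=[C:2](C(=O)C(F)(F)F)[C@@H:3]2CC[C@H:6]1[C:7]2=[O:8]>>C[C:1]1=[CH:6]CC[CH:3]=[C:2]1C(=O)C(F)(F)F.[C-:7]#[O+:8]`. The step drawn here, read from left to right, is a cheletropic loss of carbon monoxide from a cyclic ketone to a diene.

Read the left side atom by atom. A six-membered ring runs through C1, C2, C3, two methylene carbons and C6. C1 and C2 share the double bond. C1 bears a methyl group and C2 a trifluoroacetyl group. C3 and C6 are the bridgeheads, and across them spans C7, a single carbon that carries O8 as a carbonyl group. On the right side C7 and O8 stand apart as carbon monoxide, so C3-C7 and C6-C7 must both break. The six-membered ring stays, now with two double bonds: C3-C2 rises to a double bond, C1-C6 rises to a double bond, and C2-C1 drops to a single bond. C7-O8 goes from the double bond drawn on the left to the triple bond drawn on the right.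

What could one say from that alone? The forecaster reasoned that the conjugated diene and the departing carbon monoxide would make the step release a good deal of energy. It expected that release to keep the barrier down. It concluded that the transition state should be early, with both bonds stretched and still short of broken. The forecaster mistakenly thought that electron density growing at C3 would spread through C2 into the trifluoroacetyl group, but C2 is the middle carbon of an allyl unit, and such density is shared with C1 instead. On that mistaken premise it expected C3-C7 to be the more advanced of the two. The forecaster reasoned that C6-C7 would lag with only a methyl group on its neighbour C1. The forecaster guessed one barrier and one distance for each of the two bonds.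

Now to the calculation. Before any height, a word on the footing: what follows is electronic energy at M06-2X/def2-TZVP on geometries from B3LYP-D3(BJ)/def2-SVP in the gas phase wherever nothing else is named, with each barrier counted from the minimum at the reactant end of the path. The step as a whole comes to a 6.3 kcal/mol reaction energy in electronic energy between the minima at the two ends of the path at M06-2X/def2-TZVP//B3LYP-D3(BJ)/def2-SVP in the gas phase. At this level the step is uphill, so the forecaster's guess that it would release a good deal of energy does not hold.

Next, the surroundings. Going from the gas phase to the SMD (solvation model based on density) continuum model of acetonitrile at B3LYP-D3(BJ)/def2-SVP, in electronic energy, raises the barrier, counted from the reactant at its lowest located minimum, by 2.6 kcal/mol. For the other solvent, going from the gas phase to the SMD (solvation model based on density) continuum model of toluene at B3LYP-D3(BJ)/def2-SVP, in electronic energy, raises the barrier, counted from the reactant at its lowest located minimum, by 1.8 kcal/mol.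

Now the height of the climb itself. The barrier in electronic energy above the minimum at the reactant end of the path in the gas phase, always with the saddle point and the minima on both sides as optimised at B3LYP-D3(BJ)/def2-SVP, comes to 35.6 kcal/mol at B3LYP-D3(BJ)/def2-SVP, 35.3 kcal/mol at M06-2X/6-311+G(d,p), 39.6 kcal/mol at PBE0-D3(BJ)/def2-TZVP, 43.8 kcal/mol at ωB97X-D/def2-SVP and 35.1 kcal/mol at M06-2X/def2-TZVP. The blind forecast of 17.0 kcal/mol for the barrier in electronic energy above the minimum at the reactant end of the path at M06-2X/def2-TZVP//B3LYP-D3(BJ)/def2-SVP in the gas phase was 18.1 kcal/mol too low.

Turn to the geometry at the top of the climb. C3-C7 stands beside C2, the carbon with the trifluoroacetyl group. The optimised structures have a C3-C7 distance of 1.54 Å at the reactant end of the path, and the saddle point has a C3-C7 distance of 1.96 Å at the transition state. The forecast of 2.25 Å for C3-C7 was 0.29 Å too long.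

The other side of the bridge is C6-C7, next to C1 with its methyl group. Here the minimum has a C6-C7 distance of 1.55 Å at the reactant end of the path, and the saddle point has a C6-C7 distance of 2.35 Å at the transition state. The forecast of 2.05 Å for C6-C7 was 0.30 Å too short. Set side by side, C6-C7 at the transition state, 2.35 Å, is longer than C3-C7, 1.96 Å.

How far has each bond changed? For that we need a second measure: by bond order is meant the Wiberg bond order in the IAO basis, by charge the IAO charge, at B3LYP-D3(BJ)/def2-SVP. The two bridge bonds carry a bond order of 0.47 for C3-C7 at the transition state and a bond order of 0.25 for C6-C7. The leaving fragment has a bond order of 2.28 for C7-O8. In the ring the saddle point shows a bond order of 1.29 for C3-C2, a bond order of 1.50 for C1-C6 and a bond order of 1.24 for C2-C1. The carbon of the leaving fragment, C7, carries a charge of 0.40 e on C7 at the reactant end of the path, then a charge of 0.21 e on C7 at the transition state.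

What about the course of the path? The path runs in one stage, and along the path C6-C7 changes before C3-C7. C3-C7 has made 49% of its change in bond order at the transition state, and C6-C7 has made 72% of its change in bond order. The forecaster's guess that C3-C7 would lead and C6-C7 would lag does not hold. On average the two breaking bonds stand at 61% of their change in bond order.

That leaves the position of the saddle point on the path. The blind forecast that the transition state would be early does not hold: the saddle point is late.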